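`N#Cc1cccc([N:8]=[N+:7]=[N-:5])c1.C[Se][CH:1]=[CH2:3]`

Five atoms form the ring of reacting atoms at the saddle point: N8, N7, N5, C3 and C1. Here is the step as drawn: `N#Cc1cccc([N:8]=[N+:7]=[N-:5])c1.C[Se][CH:1]=[CH2:3]>>C[Se][C@@H:1]1[N:8](c2cccc(C#N)c2)[N:7]=[N:5][CH2:3]1`. As drawn, from left to right, this step is a 1,3-dipolar cycloaddition of an azide to an alkene.

I read the left side first. `N#Cc1cccc([N:8]=[N+:7]=[N-:5])c1` carries the azide on an aryl ring with a cyano group. N8 is the nitrogen on that aryl ring, N7 the middle nitrogen, N5 the end nitrogen. `[CH2:3]=[CH:1][Se]C` has its double bond between C1 and C3, and C1 holds the selenium. Now the right side. N8-C1 forms. N5-C3 forms. That makes two new bonds. C1-C3 drops to a single bond. N8-N7 drops to a single bond.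

Next, the structures I am working with. The saddle point and the minima on both sides were optimised at B3LYP-D3(BJ)/def2-SVP. Every other level is a single point on those geometries. How high is the barrier at the geometry's own level? What does each other level give for this same saddle point? How far does each one shift the barrier?

Unless something else is named, barriers are counted from the separated molecules and given in electronic energy, in the gas phase, at B3LYP-D3(BJ)/def2-SVP. For the step I have drawn, the calculation gives a barrier that comes to 11.8 kcal/mol in electronic energy above the separated molecules at B3LYP-D3(BJ)/def2-SVP in the gas phase. For the whole step I note a reaction energy of -30.7 kcal/mol in electronic energy between the separate, relaxed molecules of the two sides at B3LYP-D3(BJ)/def2-SVP in the gas phase.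

I take the dispersion term away first. On those same geometries I get a barrier that comes to 20.7 kcal/mol in electronic energy above the separated molecules at B3LYP/def2-SVP//B3LYP-D3(BJ)/def2-SVP in the gas phase. Across the arrow I write down a reaction energy of -21.3 kcal/mol in electronic energy between the separate, relaxed molecules of the two sides at B3LYP/def2-SVP//B3LYP-D3(BJ)/def2-SVP in the gas phase. At B3LYP-D3(BJ)/def2-SVP, in electronic energy, the D3(BJ) dispersion term lowers the barrier, counted from the separated molecules, by 8.9 kcal/mol.

Now I change the basis set as well, one name at a time. On the same geometries I start with a barrier that comes to 15.0 kcal/mol in electronic energy above the separated molecules at PBE0-D3(BJ)/def2-TZVP//B3LYP-D3(BJ)/def2-SVP in the gas phase. The whole step carries a reaction energy of -32.7 kcal/mol in electronic energy between the separate, relaxed molecules of the two sides at PBE0-D3(BJ)/def2-TZVP//B3LYP-D3(BJ)/def2-SVP in the gas phase. Set against B3LYP-D3(BJ)/def2-SVP, PBE0-D3(BJ)/def2-TZVP//B3LYP-D3(BJ)/def2-SVP raises the barrier, counted from the separated molecules, by 3.2 kcal/mol; both barriers are in electronic energy in the gas phase.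

That one is done. Next, on those geometries, I get a barrier that comes to 21.8 kcal/mol in electronic energy above the separated molecules at M06-2X/def2-TZVP//B3LYP-D3(BJ)/def2-SVP in the gas phase. Across the arrow stands a reaction energy of -29.2 kcal/mol in electronic energy between the separate, relaxed molecules of the two sides at M06-2X/def2-TZVP//B3LYP-D3(BJ)/def2-SVP in the gas phase. Set against B3LYP-D3(BJ)/def2-SVP, M06-2X/def2-TZVP//B3LYP-D3(BJ)/def2-SVP raises the barrier, counted from the separated molecules, by 10.0 kcal/mol; both barriers are in electronic energy in the gas phase.

Two levels remain. On the same geometries, the next one yields a barrier that comes to 20.9 kcal/mol in electronic energy above the separated molecules at ωB97X-D/def2-TZVP//B3LYP-D3(BJ)/def2-SVP in the gas phase. I note a reaction energy of -29.5 kcal/mol in electronic energy between the separate, relaxed molecules of the two sides at ωB97X-D/def2-TZVP//B3LYP-D3(BJ)/def2-SVP in the gas phase. Set against B3LYP-D3(BJ)/def2-SVP, ωB97X-D/def2-TZVP//B3LYP-D3(BJ)/def2-SVP raises the barrier, counted from the separated molecules, by 9.1 kcal/mol; both barriers are in electronic energy in the gas phase.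

One more remains. On those geometries it yields a barrier that comes to 19.1 kcal/mol in electronic energy above the separated molecules at ωB97M-V/def2-TZVP//B3LYP-D3(BJ)/def2-SVP in the gas phase. For the whole step I write a reaction energy of -32.5 kcal/mol in electronic energy between the separate, relaxed molecules of the two sides at ωB97M-V/def2-TZVP//B3LYP-D3(BJ)/def2-SVP in the gas phase. Set against B3LYP-D3(BJ)/def2-SVP, ωB97M-V/def2-TZVP//B3LYP-D3(BJ)/def2-SVP raises the barrier, counted from the separated molecules, by 7.3 kcal/mol; both barriers are in electronic energy in the gas phase.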